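`CC[c:3]1[cH:1][cH:9][c:8]([O:7][CH2:13]/[CH:5]=[CH:12]/C)[cH:6][cH:4]1`

The ether oxygen O7 sits between ring carbon C8 and the methylene carbon C13. C13 is joined to C5, C5 is double-bonded to C12, and C12 bears a methyl group. C9, the ring neighbour of C8, carries a hydrogen, and an ethyl group stands on C3, opposite C8 in the ring. The step as drawn is `CC[c:3]1[cH:1][cH:9][c:8]([O:7][CH2:13]/[CH:5]=[CH:12]/C)[cH:6][cH:4]1>>CC[C:3]1=[CH:1][C@@H:9]([C@H:12](C)[CH:5]=[CH2:13])[C:8](=[O:7])[CH:6]=[CH:4]1`. As drawn, from left to right, this step is a Claisen-type [3,3]-sigmatropic rearrangement of an allyl vinyl or allyl aryl ether, sulfide or amine. C9-C12 forms and O7-C13 breaks. C8-O7 rises to a double bond, C13-C5 rises to a double bond, and C5-C12 drops to a single bond. At the saddle point, the six atoms of the ring in which these bonds form and break lie roughly as in the chair form of cyclohexane.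

From the structures, the remote ethyl group should barely alter the barrier, and the alkyl substitution should lower it slightly. The forecaster reasoned that the transition state would carry part of the cost of losing the benzene ring, and that this cost should push the barrier up. The forecaster reasoned that the new carbon-oxygen double bond and the new carbon-carbon single bond would be largely offset by the lost ring stabilisation. It concluded that the reaction energy should be negative.

For the height of this saddle point, energies are given in electronic energy at ωB97M-V/def2-TZVP//B3LYP-D3(BJ)/def2-SVP in the gas phase and a barrier is counted from the reactant at its lowest located minimum, unless something else is named. The calculation has a barrier of 39.8 kcal/mol at ωB97M-V/def2-TZVP//B3LYP-D3(BJ)/def2-SVP in the gas phase, in electronic energy, above the reactant at its lowest located minimum. The blind forecast of 34.0 kcal/mol for the barrier in electronic energy above the reactant at its lowest located minimum at ωB97M-V/def2-TZVP//B3LYP-D3(BJ)/def2-SVP in the gas phase proved 5.8 kcal/mol too low.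

The first correction to the bare electronic energy is the zero-point term, and with it the step has a barrier of 38.2 kcal/mol at ωB97M-V/def2-TZVP//B3LYP-D3(BJ)/def2-SVP in the gas phase, in electronic energy with zero-point energy, above the reactant at its lowest located minimum. The barrier, counted from the reactant at its lowest located minimum, falls by 1.6 kcal/mol when electronic energy with zero-point energy takes the place of electronic energy at B3LYP-D3(BJ)/def2-SVP in the gas phase. The enthalpy of activation is the enthalpy difference between the transition state and the reactant. Its value here is a barrier of 37.9 kcal/mol at ωB97M-V/def2-TZVP//B3LYP-D3(BJ)/def2-SVP in the gas phase, in enthalpy, above the reactant at its lowest located minimum. The barrier, counted from the reactant at its lowest located minimum, falls by 1.9 kcal/mol when enthalpy takes the place of electronic energy at B3LYP-D3(BJ)/def2-SVP in the gas phase. The harmonic treatment then yields a barrier of 39.5 kcal/mol at ωB97M-V/def2-TZVP//B3LYP-D3(BJ)/def2-SVP in the gas phase, in free energy (harmonic, 1 atm), above the reactant at its lowest located minimum. The barrier, counted from the reactant at its lowest located minimum, moves by 0.3 kcal/mol when free energy (harmonic, 1 atm) takes the place of electronic energy at B3LYP-D3(BJ)/def2-SVP in the gas phase: the two values count as about the same. The treatment of low modes yields a barrier of 39.0 kcal/mol at ωB97M-V/def2-TZVP//B3LYP-D3(BJ)/def2-SVP in the gas phase, in free energy (low modes after Grimme, 1 atm), above the reactant at its lowest located minimum. The standard state is the last term to change, and the harmonic treatment there has a barrier of 39.5 kcal/mol at ωB97M-V/def2-TZVP//B3LYP-D3(BJ)/def2-SVP in the gas phase, in free energy (harmonic, 1 M), above the reactant at its lowest located minimum. The low-mode treatment on that standard state has a barrier of 39.0 kcal/mol at ωB97M-V/def2-TZVP//B3LYP-D3(BJ)/def2-SVP in the gas phase, in free energy (low modes after Grimme, 1 M), above the reactant at its lowest located minimum.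

All these figures start from the reactant at its lowest located minimum. The minimum at the reactant end of the path is a starting point of its own, and the count from there has a barrier of 39.4 kcal/mol at ωB97M-V/def2-TZVP//B3LYP-D3(BJ)/def2-SVP in the gas phase, in electronic energy, above the minimum at the reactant end of the path.

The step leads to the dienone product `C=C[C@@H](C)[C@@H]1C=C(CC)C=CC1=O`. The path shows a reaction energy of 12.2 kcal/mol at ωB97M-V/def2-TZVP//B3LYP-D3(BJ)/def2-SVP in the gas phase, in electronic energy, between the minima at the two ends of the path. The geometry method shows a reaction energy of 14.8 kcal/mol at B3LYP-D3(BJ)/def2-SVP in the gas phase, in electronic energy, between the minima at the two ends of the path. The step carries a reaction energy of 10.6 kcal/mol at ωB97M-V/def2-TZVP//B3LYP-D3(BJ)/def2-SVP in the gas phase, in electronic energy, between the reactant and the product, each at its lowest located minimum. The blind forecast of -4.0 kcal/mol for the reaction energy in electronic energy between the reactant and the product, each at its lowest located minimum at ωB97M-V/def2-TZVP//B3LYP-D3(BJ)/def2-SVP in the gas phase proved 14.6 kcal/mol too low.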